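`O[CH3:7].CC(=O)[N:5]=[C:1]=N`

A ring of four atoms, C7, H7, N5 and C1, is where the bonds change at the saddle point of this reaction: `O[CH3:7].CC(=O)[N:5]=[C:1]=N>>[H]/N=[C:1](/[NH:5]C(C)=O)[CH2:7]O`. A carbon-carbon bond forms, a hydrogen-nitrogen bond forms, a carbon-hydrogen bond breaks and a carbon-nitrogen double bond becomes a single bond: this step and the other members of its class, steps that start from two molecules, taken from a public data set and computed anew, share this pattern of bonds. The sorting looks at the changing bonds and at which of them share an atom, at nothing beyond in the molecules; the members hold up to 10 non-hydrogen atoms. One molecule is methanol, `[CH3:7]O`: C7 is its carbon, bonded to the oxygen of the hydroxyl group and to three hydrogens, among them H7. The other molecule, `CC(=O)[N:5]=[C:1]=N`, has C1 as a carbon between two nitrogens, with a double bond to each and no hydrogen of its own. One of these nitrogens, N5, bears an acetyl group, attached through the carbonyl carbon, and carries no hydrogen; the other nitrogen bears a hydrogen. Two atoms of methanol enter the ring, C7 and H7. C7-H7 breaks, and N5-H7 forms, which places H7 on the nitrogen that bears the acetyl group. C7-C1 forms, joining the carbon of methanol to the carbon between the two nitrogens, and N5-C1 drops to a single bond. In the product, `[H]/N=[C:1](\[CH2:7]O)[NH:5]C(C)=O`, the new bonds are C7-C1 and N5-H7: C1 now bears a hydroxymethyl group, whose carbon C7 has two hydrogens, and N5 is an amide nitrogen bearing the former H7 and the acetyl group. In this class two molecules meet at the saddle point; its barriers here are measured from the separated molecules, at B3LYP-D3(BJ)/def2-SVP, gas phase, on that level's own geometries and harmonic frequencies. A barrier with zero-point energy is the electronic barrier plus the change in the energy that vibrations retain at absolute zero. In electronic energy the barrier is 68.4 kcal/mol, with zero-point energy 66.1 kcal/mol: this step's correction comes to -2.3 kcal/mol. 75 steps of the class are counted: their median correction is -1.8 kcal/mol, and four of five run from -2.5 kcal/mol to -0.5 kcal/mol; this step's correction lies inside that range. For a further step of the class: its electronic barrier less 1.8 kcal/mol, margin 1.3 kcal/mol: enough in at least four of five counted steps. The rule's answer for this step is 66.6 kcal/mol, the calculated barrier 66.1 kcal/mol; they part by 0.5 kcal/mol: inside the margin.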